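`C/[N:9]=[N+:7](\C)[N-:2]c1ccccc1.FC(F)[C:6]#[CH:4]`

Note to self: start from the drawing. On the chain of three nitrogens, a methyl group sits on N9, a second methyl group sits on the middle nitrogen N7, and a phenyl group sits on N2. On the alkyne, a difluoromethyl group sits on C6, and C4 carries a hydrogen. The whole step as drawn: `C/[N:9]=[N+:7](\C)[N-:2]c1ccccc1.FC(F)[C:6]#[CH:4]>>C[N:9]1[N:7](C)[N:2](c2ccccc2)[C:6](C(F)F)=[CH:4]1`. The step drawn here, read from left to right, is a 1,3-dipolar cycloaddition of an azimine to an alkyne.

The left side holds two molecules. The azimine is `C/[N:9]=[N+:7](\C)[N-:2]c1ccccc1`, an open chain in which N9-N7 is drawn as a double bond, N7 has a formal plus charge and N2 has a formal minus charge. The alkyne is `[CH:4]#[C:6]C(F)F`, with a triple bond C4-C6 and C4 as its terminal carbon. The right side holds one molecule, `C[N:9]1[CH:4]=[C:6](C(F)F)[N:2](c2ccccc2)[N:7]1C`, a ring of five atoms, three nitrogens and two carbons, in the order N9, N7, N2, C6, C4, drawn with no formal charges.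

Two bonds form. N9-C4 is new and joins one end of the nitrogen chain to the terminal alkyne carbon. N2-C6 is new and joins the other end of the chain to the carbon with the difluoromethyl group. As drawn, no bond breaks. N9-N7 drops to a single bond, and C4-C6 drops from a triple bond to a double bond.

In this class two molecules become one; for both reaction energies the reactant side's energy is taken off the product side's: a difference between the separate, relaxed molecules of the two sides; energies, geometries and harmonic frequencies alike come from B3LYP-D3(BJ)/def2-SVP, gas phase. The electronic reaction energy of this step, -59.3 kcal/mol, becomes -55.6 kcal/mol with zero-point energy: the correction amounts to +3.7 kcal/mol. The correction is a change in zero-point energy, the energy that every vibration keeps even at absolute zero: where two molecules join, part of their translation and rotation turns into new vibrations, which add to the product side's zero-point energy. Over 22,029 computed steps of every class in which two molecules become one (up to 28 non-hydrogen atoms), the corrections have their median at +4.5 kcal/mol; +3.4 kcal/mol to +5.6 kcal/mol holds four in five; so a step of no known class is estimated by its electronic reaction energy plus 4.5 kcal/mol, with 1.1 kcal/mol as the margin. That count is mostly of cycloadditions, though, and a whole class of any kind can lie outside its margin. Set apart as this class, 413 counted steps show a median correction of +4.1 kcal/mol, with +3.6 kcal/mol to +4.5 kcal/mol for four in five; the step told here stands inside that range. For a further step of the class: add 4.1 kcal/mol to its electronic reaction energy to obtain the one with zero-point energy; margin 0.5 kcal/mol, as far as that range reaches from the median; such a margin covers the correction alone and says nothing of how accurate either reaction energy is. On this step, by the count of molecules alone, -59.3 kcal/mol plus 4.5 kcal/mol gives -54.8 kcal/mol, 0.8 kcal/mol from the computed -55.6 kcal/mol: inside the count's margin of 1.1 kcal/mol. With the class's median instead, -59.3 kcal/mol plus 4.1 kcal/mol makes -55.2 kcal/mol, 0.4 kcal/mol away from the computed -55.6 kcal/mol, inside the class's margin of 0.5 kcal/mol; of the two the class's rule lands nearer.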